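`[H]/N=[C:8](/C)[CH:6](O)[C:3](O)=[C:2]=N`

The forecaster thought at once of a migration: the imidoyl carbon C8 with its methyl group should shift from C6 to C2. Let us put the two drawings side by side before we retell the rest. The reactant is `[H]/N=[C:8](/C)[CH:6](O)[C:3](O)=[C:2]=N`. In it C8 is bonded to C6, C6 bears a hydroxyl group and is bonded to C3, and C3 bears a second hydroxyl group and is joined to C2 by a double bond, with C2 in turn doubly bonded to nitrogen. The product is `[H]/N=[C:2]([C:8](C)=N)/[C:3](O)=[CH:6]/O`. Between the two pictures C8-C6 breaks and C2-C8 forms. C3-C2 drops to a single bond, and C3-C6 rises to a double bond. The atoms C8, C6, C3 and C2 make a ring of four at the saddle point.

Now the reasoning behind the guesses. The forecaster pictured a bridged transition state, with the migrating carbon expected to be partly bonded to both C6 and C2. It reasoned that such a shift would not be cheap, since the migrating carbon should sit above C3 in a geometry that compromises both partial bonds. The forecaster argued that the loss of the cumulated unit should make the step release energy, and that this release should bring the barrier down. It thought that the two hydroxyl groups and the imine nitrogens would polarise the framework, and that this polarisation should help as well. On the lengths, the forecaster expected the breaking bond to be the less stretched of the two partial bonds. The forecaster reasoned that an energy-releasing step should leave the forming bond somewhat the longer one. Because both partial bonds should be of like length, the forecaster judged the transition state to be central.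

We turn to the geometry of the saddle point, where the calculation gives C8-C6 at 2.00 Å and C2-C8 at 1.91 Å at the transition state. The guess that the forming bond would be longer than the breaking bond does not hold. For bond orders we need a convention: charges are IAO charges and bond orders are Wiberg bond orders in the IAO basis, at B3LYP-D3(BJ)/def2-SVP on the data set's geometries. The two bonds of the migration appear as C8-C6 with a bond order of 0.46 at the transition state and C2-C8 with a bond order of 0.48. The two bonds of the carbon backbone appear as C3-C2 with a bond order of 1.40 and C3-C6 with a bond order of 1.18. On how much of the change stands in this one picture: on average the two forming and breaking bonds stand at 51% of their change in bond order.

What does the four-membered ring cost? One convention for the energies: unless something else is named, an energy here is an electronic energy at B3LYP-D3/TZVP in the gas phase, and a barrier is counted from the reactant as the data set optimised it on its own. The energies are the RGD1 data set's own, at B3LYP-D3/TZVP; the set assigned the saddle point to this reaction with a trained classifier and reports no path followed from it at a DFT level; bond orders and charges are ours, at B3LYP-D3(BJ)/def2-SVP on the data set's geometries. The data set lists this step in the opposite direction: the side told here as the reactant is the one that it lists as the product, and the barrier told here is counted from the data set's own energies of the saddle point and of that side. For the migration the calculation gives a 58.2 kcal/mol barrier in electronic energy at B3LYP-D3/TZVP in the gas phase (above the reactant as the data set optimised it on its own). Between the two sides it gives a -17.4 kcal/mol reaction energy in electronic energy at B3LYP-D3/TZVP in the gas phase (between the molecules of the two sides, each as the data set optimised it on its own). For the way back it gives a 75.6 kcal/mol reverse barrier in electronic energy at B3LYP-D3/TZVP in the gas phase (above the product as the data set optimised it on its own).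

Now we go down the board item by item. On the breaking bond: the blind forecast of 1.95 Å for C8-C6 at the transition state is 0.05 Å shorter than the calculated value and counts as a hit. On the forming bond: the forecast of 2.10 Å for C2-C8 is 0.19 Å longer than the calculated value. On the look of the saddle point: the blind forecast that the transition state would be central holds: the transition state is central. On the height of the barrier: the blind forecast of 30.0 kcal/mol for the barrier in electronic energy at B3LYP-D3/TZVP in the gas phase (above the reactant as the data set optimised it on its own) lies 28.2 kcal/mol under the calculated value.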